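Let us start with what sits on the reacting atoms. Here is the methoxy member as drawn: `CO/[CH:3]=[CH:7]/[CH:2]=[CH2:8].O=C1C=C(F)C(=O)[CH:1]=[CH:9]1>>CO[C@H:3]1[CH:7]=[CH:2][CH2:8][C@@H:1]2C(=O)C(F)=CC(=O)[C@H:9]12`. The diene is `[CH2:8]=[CH:2]/[CH:7]=[CH:3]/OC` and the dienophile is `O=C1[CH:9]=[CH:1]C(=O)C(F)=C1`. We take the diene first. C3 is the carbon that bears the group, and in this member the group is a methoxy, attached through its oxygen. C7 and C2 are the two inner carbons, each with one hydrogen, and C8 is a methylene end with nothing on it but hydrogens. Now the dienophile. C1 and C9 carry one hydrogen each, and each of them is bonded to a carbonyl carbon of the ring. The fluorine of that ring stands on the other double bond, the one that stays as it is from one side of the arrow to the other.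

Which bonds have to change? Two bonds form, C8-C1 and C3-C9, and they close a new ring through C3, C7, C2, C8, C1 and C9. C2-C7 rises to a double bond. C8-C2 drops to a single bond, C7-C3 drops to a single bond, and C1-C9 drops to a single bond. In each of the four members, the reacting atoms at the transition state form a ring of six atoms.

Now we swap the group. The other three dienes are `[CH2:8]=[CH:2]/[CH:7]=[CH:3]/C`, `[CH2:8]=[CH:2]/[CH:7]=[CH:3]/Br` and `[CH2:8]=[CH:2]/[CH:7]=[CH:3]/F`, and they give the methyl, bromo and fluoro members. The dienophile is the same in all four, and the same bonds form in all four. The one place that differs on our board is the group on C3. That place is itself a reacting atom, the carbon that ends up bonded to C9, and it lies three bonds along the chain from C8. In every product C3 is a ring carbon with four single bonds, and its neighbour C9 belongs to both rings.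

We can sort the four by the atom that touches C3. Bromine and fluorine are halogens standing alone on that carbon. The methoxy and methyl groups both bring a methyl, through an oxygen link in one member and directly in the other.

What would one guess from these drawings alone? The forecaster reasoned that the quinone would be strongly electron poor. It reasoned that the barrier would depend on how well the diene could donate electrons. The forecaster judged that the methoxy group would be the strongest donor of the set and would give the lowest barrier. The methyl group was thought to be a weaker donor that would still activate the diene, and it should come second. The forecaster reasoned that both halogens would withdraw through the bond and donate weakly through their lone pairs. It thought that bromine would leave the diene close to neutral, and that fluorine would deactivate the diene most. The forecaster expected that the bromo member would sit below the fluoro member, with the fluoro member highest of the four.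

Before any energy goes on the board, we fix our terms: here the level is ωB97M-V/def2-TZVP//B3LYP-D3(BJ)/def2-SVP in the gas phase, energies are told in electronic energy and a barrier is measured from the separated molecules, save where something else is named. The members are compared by their exo transition states, and the endo ones are left out. Now the barriers themselves. The blind forecast that the barriers would rise in the order the methoxy member, the methyl member, the bromo member and the fluoro member holds as far as the calculation tells them apart: in rising order of the barrier in electronic energy above the separated molecules at ωB97M-V/def2-TZVP//B3LYP-D3(BJ)/def2-SVP in the gas phase: the methyl member, 14.5 kcal/mol, and the methoxy member, 15.0 kcal/mol, about the same; the fluoro member, 16.9 kcal/mol, and the bromo member, 17.6 kcal/mol, about the same. Across the four members we have a range of 3.1 kcal/mol between the lowest and the highest value of the barrier in electronic energy above the separated molecules at ωB97M-V/def2-TZVP//B3LYP-D3(BJ)/def2-SVP in the gas phase in the series.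

Next we look inside the saddle point. By bond order is meant the Wiberg bond order in the IAO basis, by charge the IAO charge, at B3LYP-D3(BJ)/def2-SVP. The transition state is early in all four members. How far have the forming bonds come? The two forming bonds have made 37% of their change in bond order on average at the transition state of the methyl member, and the two forming bonds have made 37% of their change in bond order on average at the transition state of the methoxy member. Among the halogens, the two forming bonds have made 36% of their change in bond order on average at the transition state of the bromo member, and the two forming bonds have made 34% of their change in bond order on average at the transition state of the fluoro member.

How evenly do the two forming bonds share the work? In rising order of the synchronicity at the transition state: the methoxy member, 0.76; the methyl member, 0.85, and the bromo member, 0.89, about the same; the fluoro member, 0.95. For one member we can name the pair outright: C8-C1 and C3-C9 are about equally far along at the transition state of the fluoro member.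

Now the charges, beginning with the reacting carbons that carry no group. The methoxy member has -0.25 e on C8 at the transition state of the methoxy member, with -0.17 e on C1 and -0.22 e on C9. The bromo member has -0.23 e on C8 at the transition state of the bromo member, with -0.18 e on C1 and -0.18 e on C9.

Does the charge on C3 at the transition state go along with the barrier? In rising order of the charge on C3 at the transition state: the bromo member, -0.18 e; the methyl member, -0.06 e; the methoxy member, 0.12 e; the fluoro member, 0.20 e. Among the four members, in two of the four pairs that differ in both, the lower barrier in electronic energy above the separated molecules at ωB97M-V/def2-TZVP//B3LYP-D3(BJ)/def2-SVP in the gas phase goes with the more negative charge on C3 at the transition state, in the other two with the more positive: the two do not go one way together.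

Now the reaction energies. In rising order of the reaction energy in electronic energy between the separate, relaxed molecules of the two sides at ωB97M-V/def2-TZVP//B3LYP-D3(BJ)/def2-SVP in the gas phase: the bromo member, -46.7 kcal/mol, and the fluoro member, -45.7 kcal/mol, about the same; the methyl member, -43.8 kcal/mol; the methoxy member, -40.2 kcal/mol.

Does the reaction energy go along with the barrier here? Among the four members, in every pair that differs in both, the lower barrier in electronic energy above the separated molecules at ωB97M-V/def2-TZVP//B3LYP-D3(BJ)/def2-SVP in the gas phase goes with the higher reaction energy between the separate, relaxed molecules of the two sides.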